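Before you plan around the shape of these two molecules, how high is the barrier to turning the bond between their aromatic rings? Here is `Nc1ncc[c:2](-[c:4]2sc([C@@H]3CCN3)[n:7][c:3]2-[c:8]2[c:1](F)c(NS(=O)(=O)c3cc(F)ccc3F)cc[cH:5]2)n1`, compound P, and here is `COc1ccc(C2=[N:15][n:11]3c(n[n:14][c:10]3-[c:9]3[cH:13]cnc[c:16]3F)SC2)cc1`, compound Q, the pair I have been looking at this week. OrbMol v2, a neural network potential, gave the geometries and energies. Start with the drawings. In compound P the axis C3-C8 ties a thiazole to a benzene ring; the thiazole also carries a four-membered azetidine ring on the carbon between its sulfur and N7, and the benzene ring carries a sulfonamide nitrogen joined through sulfur to a difluorophenyl ring. In compound Q the axis C10-C9 ties a triazole to a pyridine ring, and the triazole is fused through N11 to a six-membered ring holding sulfur and N15, with a methoxyphenyl group on the carbon beside N15. Both axes, then, join a five-membered ring directly to a six-membered ring. In each the step is the passage of two joined aromatic rings through one plane. Around C3-C8 of compound P, N7 is bare, C4 bears an aryl ring, C5 bears a hydrogen and C1 bears a fluorine. Next to the axis of compound Q, N11 belongs to a fused ring, N14 is bare, C16 bears a fluorine and C13 bears a hydrogen. The six-membered sides read alike at the axis. The five-membered sides part at a single flank: in compound P a carbon carrying a pyrimidine ring with an amino group, in compound Q a nitrogen shared between two rings. The potential was trained to reproduce ωB97M-V/def2-TZVPD. Now to the motion, one molecule at a time, with compound P first. At the transition state C4 of compound P faces C5 and N7 faces C1. The twist of one ring against the other of compound P moves from about 65° through 1° at the transition state to about 55°. A turn about C2-C4 of compound P comes with the motion. At the transition state, where C4 of compound P meets C5, C2···H5 is down to 2.31 Å. The measure is electronic energy in the gas phase, the zero the first minimum. The whole passage takes a climb of 9.1 kcal/mol to the saddle point for compound P. One starting conformer of each molecule was followed. The step of compound P ends 1.7 kcal/mol above its start. Compound Q has its own passage to walk through. At the transition state N11 of compound Q faces C13 and N14 faces C16. The twist of one ring against the other of compound Q is about 40° in the first minimum, 5° at the transition state and about 45° in the second minimum. Where N11 of compound Q passes C13, N15···H13 closes to 2.24 Å at the transition state. The passage costs a 1.5 kcal/mol barrier for compound Q. In each molecule one way over the top was computed, and more may exist. The end of compound Q lies at 0.4 kcal/mol against the start, which counts as level. The barrier of compound P is 7.6 kcal/mol higher than that of compound Q. Set side by side, compound P carries a pyrimidine ring at C4 and a sulfonamide on its benzene ring, where compound Q holds a fused ring at N11 and a ring nitrogen in its pyridine. These are different molecules, so a gap in barrier need not come from the axis alone.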